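How high is the barrier for this step? I turn to the drawing.

`[Pd+:5]([c:1]1c2nc(C(OCC)=C)n(Cc3ccccc3)c2ncn1)(<-[P:6](c1ccccc1)(c1ccccc1)c1ccccc1)<-[OH:3][B-:2](O)([c:4]1sccc1)O>>[Pd:5](<-[P:6](c1ccccc1)(c1ccccc1)c1ccccc1)([c:1]1ncnc2c1nc(n2Cc1ccccc1)C(OCC)=C)(<-[OH:3][B:2](O)O)[c:4]1cccs1`

Both energies and geometries were taken from OrbMol v2, a neural network potential. I read the start form first. Pd5 holds a purine ring through C1. That ring carries a benzyl group on one nitrogen and an ethoxyvinyl group on the carbon beside it. The phosphine is triphenylphosphine, bound through P6. O3 links Pd5 to B2. B2 also carries hydroxyl groups and a thienyl ring. The start form marks a positive charge on Pd5 and a negative charge on B2. The end form marks neither. The thienyl ring is the group I watch, and C4 is its carbon next to sulfur. What happens here is an aryl transfer from boron to palladium (a transmetalation). C4 leaves B2 for Pd5. The purine, the benzyl group and the ethoxyvinyl group appear unchanged on both sides. In the end form, Pd5 holds C1, C4, P6 and O3, and B2 has only oxygens around it.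

The drawing leaves the shape open. I will track the outset, the top and the finish. Where does the thienyl ring sit before it moves? At the start C4 is bound to B2 and already reaches the fourth site on Pd5. The angle Pd5-C4-B2 is 82° at the outset and 77° at the top. How far has the transfer gone at the top? Pd5-C4 measures 2.15 Å at the top, against 2.37 Å at the outset and 2.04 Å at the finish. At the outset C4-B2 is 1.66 Å, at the top 1.97 Å. What happens at boron along the way? The sum of the three oxygen-boron-oxygen angles at B2 is 330° at the outset, 342° at the top and 360° at the finish. At the outset B2-O3 is 1.56 Å, at the top 1.48 Å, at the finish 1.40 Å. How are the groups on palladium arranged at the top? At the top C4 stands opposite P6, and O3 opposite C1. At the top the angle P6-Pd5-C4 is 175°, at the finish 175°. What happens to the phosphine bond? At the top Pd5-P6 stands at 2.30 Å; it is 2.27 Å at the outset and 2.36 Å at the finish.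

That completes the geometry. The potential was built to copy ωB97M-V/def2-TZVPD. Now I turn to the energies. Gas-phase electronic energy is meant, measured from the starting form. I read a 7.0 kcal/mol barrier. The path was traced from one starting conformer. Does the step run downhill? Counted from the start, the final form is 7.2 kcal/mol lower. I also note a barrier of 14.2 kcal/mol for the way back. My view stays on this one step. The remaining steps of the cycle were not computed.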